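`C[C:1](C)=[CH2:9].Clc1ccc([C:4](=[O:7])[O:6][OH:5])cc1`

We have bonds to make and bonds to break here: C9-O5, C1-O5 and H5-O7 form, while O5-H5 and O5-O6 break, in the step `C[C:1](C)=[CH2:9].Clc1ccc([C:4](=[O:7])[O:6][OH:5])cc1>>C[C:1]1(C)[CH2:9][O:5]1.Clc1ccc([C:4]([OH:7])=[O:6])cc1`. The step drawn here, read from left to right, is an epoxidation of an alkene by a peracid (the Prilezhaev reaction). Let us walk through the drawing. O5 starts on the peracid, bonded to O6 and carrying H5, and it ends bridging C1 and C9. H5 ends on O7. C9-C1 drops to a single bond, O6-C4 rises to a double bond, and C4-O7 drops to a single bond. One product is a three-membered ring with two methyl groups on one carbon, and the other is the carboxylic acid with its chlorine still in place.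

That gives us one saddle point on the board. How high is it? When a colleague says "the barrier", which number does that word stand for? Does the number stay where it is when the kind of energy changes?

We fix the setting, unless another is named: electronic energy, ωB97M-V/def2-TZVP//B3LYP-D3(BJ)/def2-SVP, the gas phase, with a barrier measured from the separated molecules. The calculation finds a 19.8 kcal/mol barrier above the separated molecules, in electronic energy at ωB97M-V/def2-TZVP//B3LYP-D3(BJ)/def2-SVP in the gas phase.

Now we walk along the kinds of energy, starting from that bare electronic energy. Zero-point energy comes next, and with it the saddle point has a 19.6 kcal/mol barrier above the separated molecules, in electronic energy with zero-point energy at ωB97M-V/def2-TZVP//B3LYP-D3(BJ)/def2-SVP in the gas phase. The barrier, counted from the separated molecules, moves by 0.2 kcal/mol when electronic energy with zero-point energy takes the place of electronic energy at B3LYP-D3(BJ)/def2-SVP in the gas phase: the two values count as about the same. Enthalpy is the following stop, where the step shows a 19.7 kcal/mol barrier above the separated molecules, in enthalpy at ωB97M-V/def2-TZVP//B3LYP-D3(BJ)/def2-SVP in the gas phase.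

Free energy is the next stop on the board, and here we write down a 30.3 kcal/mol barrier above the separated molecules, in free energy (harmonic, 1 atm) at ωB97M-V/def2-TZVP//B3LYP-D3(BJ)/def2-SVP in the gas phase. The barrier, counted from the separated molecules, rises by 10.5 kcal/mol when free energy (harmonic, 1 atm) takes the place of electronic energy at B3LYP-D3(BJ)/def2-SVP in the gas phase. Treating the low modes after Grimme leaves us with a 31.8 kcal/mol barrier above the separated molecules, in free energy (low modes after Grimme, 1 atm) at ωB97M-V/def2-TZVP//B3LYP-D3(BJ)/def2-SVP in the gas phase.

For dissolved molecules, the standard state of a free energy is the agreed reference concentration at which each species is counted. On that footing the harmonic treatment has a 28.4 kcal/mol barrier above the separated molecules, in free energy (harmonic, 1 M) at ωB97M-V/def2-TZVP//B3LYP-D3(BJ)/def2-SVP in the gas phase, and the Grimme treatment has a 29.9 kcal/mol barrier above the separated molecules, in free energy (low modes after Grimme, 1 M) at ωB97M-V/def2-TZVP//B3LYP-D3(BJ)/def2-SVP in the gas phase. The barrier, counted from the separated molecules, rises by 10.1 kcal/mol when free energy (low modes after Grimme, 1 M) takes the place of electronic energy at B3LYP-D3(BJ)/def2-SVP in the gas phase.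

Where does the step lead?

The step has a reaction energy that comes to -57.6 kcal/mol between the minima at the two ends of the path, in electronic energy at B3LYP-D3(BJ)/def2-SVP in the gas phase.

It also has a reaction energy that comes to -57.4 kcal/mol between the minima at the two ends of the path, in electronic energy at ωB97M-V/def2-TZVP//B3LYP-D3(BJ)/def2-SVP in the gas phase.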